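What can be read off the drawing before any energy is asked for? In `Oc1ccc([C:2]([S:6][CH2:1][CH:4]=[CH2:7])=[CH2:3])cc1` the carbon C2 carries a para-hydroxyphenyl ring, the methylene end C3 and the sulfur S6. S6 in turn carries an allyl group made of C1, C4 and C7. In `Oc1ccc([C:2](=[S:6])[CH2:3][CH2:7][CH:4]=[CH2:1])cc1` the allyl group sits on C3. The bond C3-C7 forms and S6-C1 breaks. C2-S6 rises to a double bond and C1-C4 rises to a double bond. C3-C2 drops to a single bond and C4-C7 drops to a single bond. At the transition state the reacting atoms form a ring of six atoms, in the boat shape.

How high would one place such a step from the structures alone? The forecaster reasoned that the long, soft bonds of sulfur make the breaking bond easy to stretch. It reasoned that the aryl group on C2 conjugates with the growing thiocarbonyl and should ease the climb somewhat. The boat shape was expected to cost extra energy against a chair, and sulfur was expected to soften that cost only in part. For the reaction energy, the forecaster thought the carbon-sulfur double bond a weak one, so it expected only a moderate release of energy.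

Which number is meant by the barrier? A convention has to be fixed: unless something else is named, an energy here is an electronic energy at ωB97M-V/def2-TZVP on geometries from B3LYP-D3(BJ)/def2-SVP in the gas phase, and a barrier is counted from the reactant at its lowest located minimum. For this saddle point the calculation finds a barrier in electronic energy above the reactant at its lowest located minimum at ωB97M-V/def2-TZVP//B3LYP-D3(BJ)/def2-SVP in the gas phase that comes to 31.8 kcal/mol. On the height of the climb, the blind forecast of 30.0 kcal/mol for the barrier in electronic energy above the reactant at its lowest located minimum at ωB97M-V/def2-TZVP//B3LYP-D3(BJ)/def2-SVP in the gas phase was 1.8 kcal/mol too low, which counts as a hit. The two sides of the step are separated by a -3.5 kcal/mol reaction energy in electronic energy between the separate, relaxed molecules of the two sides at ωB97M-V/def2-TZVP//B3LYP-D3(BJ)/def2-SVP in the gas phase. The blind forecast of -9.0 kcal/mol for the reaction energy in electronic energy between the separate, relaxed molecules of the two sides at ωB97M-V/def2-TZVP//B3LYP-D3(BJ)/def2-SVP in the gas phase was 5.5 kcal/mol too low.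

Does the starting point of the count matter? Counting from the other starting point yields a barrier in electronic energy above the minimum at the reactant end of the path at ωB97M-V/def2-TZVP//B3LYP-D3(BJ)/def2-SVP in the gas phase that comes to 29.5 kcal/mol.

What do other levels say on the same geometries? Side by side, keeping the structures of the saddle point and of the minima on both sides as B3LYP-D3(BJ)/def2-SVP gave them, the barrier in electronic energy above the reactant at its lowest located minimum in the gas phase is 23.7 kcal/mol at B3LYP-D3(BJ)/def2-SVP, 23.0 kcal/mol at B3LYP-D3(BJ)/6-31G(d), 25.6 kcal/mol at PBE0-D3(BJ)/def2-SVP, 30.9 kcal/mol at ωB97X-D/6-311+G(d,p) and 31.8 kcal/mol at ωB97M-V/def2-TZVP. Against the geometry's own level, in electronic energy in the gas phase, the change from B3LYP-D3(BJ)/def2-SVP to B3LYP-D3(BJ)/6-31G(d)//B3LYP-D3(BJ)/def2-SVP moves the barrier, counted from the reactant at its lowest located minimum, by 0.7 kcal/mol, which counts as about the same. With the next functional, in electronic energy in the gas phase, the change from B3LYP-D3(BJ)/def2-SVP to PBE0-D3(BJ)/def2-SVP//B3LYP-D3(BJ)/def2-SVP raises the barrier, counted from the reactant at its lowest located minimum, by 1.8 kcal/mol. Finally, in electronic energy in the gas phase, the change from B3LYP-D3(BJ)/def2-SVP to ωB97X-D/6-311+G(d,p)//B3LYP-D3(BJ)/def2-SVP raises the barrier, counted from the reactant at its lowest located minimum, by 7.2 kcal/mol.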